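I start at the far end of `c1ccc(C[NH:1][c:8]2n3ccccc3[n:5][c:4]2-[c:3]2[c:2]3ccccc3cc[cH:6]2)cc1`, molecule A. A phenyl ring comes first, then a methylene, then a nitrogen carrying H1. That nitrogen sits on C8, in a five-membered ring. This ring shares an edge with a six-membered ring, and a bridgehead nitrogen stands at the junction. I step from C8 to C4, whose other ring neighbour is N5. C4 bonds to C3 of a naphthalene, and C4-C3 is where I stop.

Then I take `O=S(=O)(c1ccc(Cl)cc1)[NH:10][c:9]1ccc[cH:12][c:14]1-[c:13]1[c:11]2[cH:17]cccc2cc[n:15]1`, molecule B. I begin at the chlorine on a phenyl ring. The ring holds a sulfonyl group, and the sulfonyl nitrogen carries H10. This nitrogen sits on C9 of a benzene ring. I step to C14, and C14-C13 takes me to an isoquinoline, where C13 lies between N15 and C11.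

The origin of both energies and geometries is the neural network potential OrbMol v2.

I lay the axes side by side. Each joins a ring with a nitrogen side chain to a fused ring system.

In each the step is a turn around the bond linking two aromatic rings, through the flat form.

Here is the difference. In molecule A the axis leaves a five-membered ring, and the ring nitrogen shares that ring with the side chain. In molecule B the axis leaves a six-membered ring, and the ring nitrogen belongs to the fused system.

I go through molecule A atom by atom. Next to the axis of molecule A, N5 is bare, C8 bears a nitrogen substituent, C6 bears a hydrogen and C2 belongs to a fused ring. Going through the plane brings C8 of molecule A past C6 and N5 past C2. In the form it leaves the twist of one ring against the other of molecule A is about 50°, at the transition state 1°, in the form it reaches about 70°. Where C8 of molecule A passes C6, the nearest approach is H1···H6 at 1.90 Å.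

Counting starts at the first minimum, in gas-phase electronic energy.

I write down a 7.5 kcal/mol barrier for molecule A.

A single starting conformer stands behind each barrier.

The second minimum of molecule A sits 2.9 kcal/mol above the first.

I move over to molecule B. Of the four atoms beside the axis of molecule B, C12 bears a hydrogen, C9 bears a nitrogen substituent, N15 is bare and C11 belongs to a fused ring. In the flat form of molecule B C9 lines up with N15, and C12 with C11. In the form it leaves the twist of one ring against the other of molecule B is about 50°, at the saddle point 8°, in the form it reaches about 60°. The torsion C9-C14-C13-C11 of molecule B is 167° in the transition structure. On the edge where C9 of molecule B faces N15, the closest contact at the transition state is H10···N15 at 1.82 Å. On the edge where C12 of molecule B faces C11, the closest contact at the transition state is H12···H17 at 1.68 Å. C14-C13 of molecule B reads 1.51 Å at the transition state, against 1.49 Å in the form it leaves and 1.49 Å in the form it reaches.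

The potential aims to copy ωB97M-V with def2-TZVPD.

This time I note a barrier of 15.2 kcal/mol for molecule B and a barrier of 8.9 kcal/mol for the way back of molecule B. The step of molecule B ends 6.3 kcal/mol above its start.

Each molecule has one computed saddle point here, and more may exist.

I set my two main entries next to each other.

The barrier of molecule B is 7.7 kcal/mol higher than that of molecule A.

I look back along the side chains, benzyl in molecule A and chlorophenyl sulfonyl in molecule B.

These molecules differ in more than the groups next to the axis.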